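Which bonds change here? Take the step `[Au+:5]<-1(<-[C:2](#[C:1]1c1cc(Cl)cc(c1[NH2:4])S(n1ccc([C@@H](O)c2ccccc2)c1)(=[O:3])=O)C)<-[C:7]1N(c2c(cccc2C)C)C=CN1c1c(C)cccc1C>>[Au:5]([C:1]1c2cc(cc(S(n3cc(cc3)[C@@H](O)c3ccccc3)(=[O:3])=O)c2[NH2+:4][C:2]=1C)Cl)<-[C:7]1N(c2c(C)cccc2C)C=CN1c1c(C)cccc1C`. In the drawing C2-N4 forms while Au5-C2 breaks. The step is the attack of an ortho heteroatom on an aryl alkyne bound to gold. An arrow shows a ligand atom that lends electrons to the metal, and neighbouring carbons with arrows are held side-on as one unit. The source of energies and coordinates is OrbMol v2, which is a neural network potential. At the start Au5 carries a dixylyl imidazolylidene carbene. What else do you read off the drawing? C1 carries the aryl ring and C2 carries a methyl group, while N4, bearing H4, sits on the ring carbon next to the one that holds C1. The other ring carbon next to N4 holds the sulfonyl group, with O3 among its oxygens, and that group leads to a pyrrole ring carrying a hydroxyl-bearing carbon and a phenyl ring. A chlorine sits on the aryl ring as well.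

The forecaster had the structures, the type of step, the method and a remark on the start, but no number. The forecaster took the carbene for a strong donor whose flanks shielded the metal without pressing on the alkyne, and reasoned that gold would slip readily from its side-on hold to a firm single bond at C1, stretching Au5-C2 and making C2 electrophilic. The methyl group on C2 seemed to add a little crowding, yet also to help carry positive charge there. N4 looked like a weak nucleophile, its density drawn away by the ortho sulfonyl group and the para chlorine, and the forecaster saw this as pushing the barrier up moderately. The forecaster also judged the ring closure somewhat strained, with N4 reaching C2 at a poor angle while the alkyne bent. The protonated nitrogen beside a sulfonyl group counted against the product, but the forecaster set against it a carbon-nitrogen sigma bond in place of an alkyne pi bond, a strong gold-carbon bond and a hydrogen bond between H4 and O3, and judged the step moderately downhill. With only a modest driving force and a poor nucleophile, the forecaster placed the saddle mid-way or slightly early, with Au5-C2 already well stretched.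

What did the calculation give? OrbMol v2 was fitted to ωB97M-V/def2-TZVPD, and a small network trained at that level on like steps corrected the electronic energies. The complex is a cation with one charge, treated without a counterion. Zero-point energy is left out of the electronic energies. The zero is the starting form, with gas-phase electronic energy, where nothing else is named. The step takes a climb of 17.2 kcal/mol in electronic energy to the saddle point. One starting conformer stands behind the barrier. The guess for the barrier in electronic energy, 14.0 kcal/mol, proved 3.2 kcal/mol too low. Beside it stands 16.4 kcal/mol as the free energy of activation at 298 K and one atmosphere (Grimme's treatment of low modes). The correction enters the electronic energy only, and the thermal terms are the potential's own. And where does the step end? The second minimum sits 4.7 kcal/mol below the first in electronic energy. The forecast of -7.0 kcal/mol for the end minus the start in electronic energy was 2.3 kcal/mol too low. In free energy at 298 K, end minus start is -1.3 kcal/mol.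

How far along is the saddle point? C2-N4 is 2.33 Å at the transition state and 1.51 Å in the product form. The guess of 2.00 Å for C2-N4 in the transition state was 0.33 Å too short. Au5-C2 runs from 2.25 Å in the reactant form to 2.68 Å at the saddle point and to 3.07 Å in the product form. The forecast of 2.60 Å for Au5-C2 in the transition structure ended up 0.08 Å too short. What does gold do at C1? Au5-C1 moves from 2.27 Å through 2.08 Å in the transition structure to 2.04 Å. At the transition state the angle Au5-C1-C2 comes to 104°; it is 74° in the reactant form and 129° in the product form. C1-C2 stands at 1.26 Å at the saddle point, against 1.23 Å in the reactant form and 1.34 Å in the product form. The angle C7-Au5-C1 is 174° at the saddle point and 176° in the product form. And does H4 keep its contact with O3? The contact H4···O3 reads 2.5 Å at the saddle, against 2.1 Å in the reactant form and 2.2 Å in the product form.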